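The forecaster could see the structures, the bonds that change, the level and the medium. It could see no number of the calculation. I start where it started, with the step as drawn: `COC(=O)[C@@]1(SC)C[C@@H:9]2[C:5](=O)[O:8][C@H:6]1[CH:1]=[CH:3]2>>O=[C:5]=[O:8].COC(=O)[C@@]1(SC)C[CH:9]=[CH:3][CH:1]=[CH:6]1`.

As drawn, from left to right, this step is a retro-Diels-Alder loss of carbon dioxide from the bicyclic adduct of a 2-pyrone and an alkene.

I read the reactant atom by atom. C5 is the carbonyl carbon of the lactone. It is joined to C9 on one side and to O8 on the other, and O8 is joined to C6. C6 and C9 are the two bridgeheads. One short bridge between them is C1 and C3, with a double bond. Another bridge is a methylene and the quaternary carbon that bears the ester group and the methylthio group. The methylene stands on C9, and the quaternary carbon stands on C6. Two bonds break: C9-C5 and C6-O8. C5 leaves with both its oxygens, and O8-C5 rises to a double bond. In the ring that stays, C9-C3 rises to a double bond, C1-C6 rises to a double bond, and C3-C1 drops to a single bond. That ring has six carbons. I commit to this bookkeeping before any number.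

Now the forecast. The forecaster reasoned that two strong sigma bonds must stretch in one cyclic transition state. It reasoned that this stretching would set the height of the barrier. The forecaster expected a central transition state, with the diene partly conjugated there. Both breaking bonds should be partly broken at that point. The carbon-carbon bond should come out a little longer than the carbon-oxygen bond. The forecaster guessed one figure for each length and one for the barrier.

I turn to the calculation, and to C9-C5. It starts from C9-C5 at 1.53 Å at the reactant end of the path and reaches C9-C5 at 1.81 Å at the transition state. The forecast of 2.20 Å for C9-C5 came out 0.39 Å too long.

On to the carbon-oxygen bond. The computed path has C6-O8 at 1.44 Å at the reactant end of the path and then C6-O8 at 2.17 Å at the transition state. The forecast of 2.02 Å for C6-O8 came out 0.15 Å too short, which counts as a hit. But the guess that the carbon-carbon bond would be the longer of the two at the transition state does not hold.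

Lengths are one yardstick, and I want a second. The charges are IAO charges and the bond orders are of Wiberg's kind, in the IAO basis, at B3LYP-D3(BJ)/def2-SVP. At the saddle point I find a bond order of 0.57 for C9-C5 at the transition state and a bond order of 0.27 for C6-O8. How far have the breaking bonds come? C9-C5 stands at 39% of its change in bond order, and C6-O8 stands at 70% of its change in bond order. The two breaking bonds have made 55% of their change in bond order on average. The blind forecast that the transition state would be central holds: this is a central transition state.

Now the sequence. The path runs in one stage. Along the path C9-C5 lags behind C6-O8, with a synchronicity of 0.72 at the transition state.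

I look next at the ring and at the departing unit. Around the ring the transition state carries a bond order of 1.28 for C9-C3 at the transition state, a bond order of 1.43 for C1-C6 and a bond order of 1.44 for C3-C1. The departing unit holds a bond order of 1.52 for O8-C5.

That leaves the energy. Unless something else is named, an energy here is an electronic energy with zero-point energy at ωB97M-V/def2-TZVP on geometries from B3LYP-D3(BJ)/def2-SVP in the gas phase, and a barrier is counted from the reactant at its lowest located minimum. For the whole step I get a reaction energy in electronic energy with zero-point energy between the separate, relaxed molecules of the two sides at ωB97M-V/def2-TZVP//B3LYP-D3(BJ)/def2-SVP in the gas phase that comes to -6.2 kcal/mol. Now the height of the climb. The calculation arrives at a barrier of 39.8 kcal/mol in electronic energy with zero-point energy above the reactant at its lowest located minimum at ωB97M-V/def2-TZVP//B3LYP-D3(BJ)/def2-SVP in the gas phase. The blind forecast of 30.0 kcal/mol for the barrier in electronic energy with zero-point energy above the reactant at its lowest located minimum at ωB97M-V/def2-TZVP//B3LYP-D3(BJ)/def2-SVP in the gas phase came out 9.8 kcal/mol too low.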